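Question: which bonds change in `COC(=O)C[N+:5](=[CH2:9])[O-:8].O=C1OC[CH:2]=[CH:4]1>>COC(=O)C[N:5]1[CH2:9][C@H:4]2C(=O)OC[C@H:2]2[O:8]1`, and how far does the barrier of this step differ between two kinds of calculation on one set of geometries?

The step drawn here, read from left to right, is a 1,3-dipolar cycloaddition of a nitrone to an alkene.

On the nitrone `[CH2:9]=[N+:5]([O-:8])CC(=O)OC`, C9 is a methylene end with two hydrogens, double-bonded to N5. N5 carries the formal positive charge and O8 the formal negative charge. The third substituent on N5 is a methylene group that links it to a methyl ester group. The alkene `O=C1[CH:4]=[CH:2]CO1` is a five-membered lactone ring that contains the C4-C2 double bond, and each of these two carbons bears one hydrogen. C4 is bonded to the carbonyl carbon of the lactone. C2 is bonded to the ring methylene group, which in turn bears the ring oxygen.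

The new bonds are these: C9-C4 forms, joining the methylene end of the nitrone to the carbon beside the carbonyl group, and O8-C2 forms, joining the nitrone oxygen to the carbon beside the ring methylene group. C9-N5 drops to a single bond, and C4-C2 drops to a single bond. N5-O8 is drawn as a single bond on both sides of the arrow. At the saddle point the reacting atoms form a ring of five atoms, and the shape of the transition state is exo.

New in the product `COC(=O)C[N:5]1[CH2:9][C@H:4]2C(=O)OC[C@H:2]2[O:8]1` is a five-membered ring of N5, C9, C4, C2 and O8, which shares the C4-C2 bond with the lactone ring. N5 and O8 carry no formal charge there, N5 still bears the side chain with the ester group, and C4 and C2 each bear one hydrogen and are drawn as stereocentres.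

Barriers from the complex of the two partners, in electronic energy, in the gas phase, on geometries optimised at B3LYP-D3(BJ)/def2-SVP. The two molecules first bind to a complex that lies 11.5 kcal/mol below them at B3LYP-D3(BJ)/def2-SVP; from the separated molecules the saddle point stands at 0.7 kcal/mol: the barriers here count from the complex, where the climb starts. The depth of the complex is no sharp number here: in a double-zeta basis close partners borrow each other's basis functions, and that lowers both the complex and the transition state by a few kcal/mol against the separated molecules. The barrier of this step: 12.2 kcal/mol at B3LYP-D3(BJ)/def2-SVP; 14.9 kcal/mol at B3LYP-D3(BJ)/def2-TZVP; the move, +2.7 kcal/mol. Of its class 386 steps are computed alike: for them that move has a median of +2.5 kcal/mol, and eight of ten lie between +1.7 kcal/mol and +3.1 kcal/mol: this step lies inside that span. The barrier at B3LYP-D3(BJ)/def2-SVP with the class's median added came within 0.8 kcal/mol of the barrier at B3LYP-D3(BJ)/def2-TZVP in eight of ten or more of these steps: allow for as much on a next step of the class. For this step the sum is 14.7 kcal/mol and the barrier at B3LYP-D3(BJ)/def2-TZVP 14.9 kcal/mol: 0.2 kcal/mol apart, within the allowance; with nothing added the two barriers lie 2.7 kcal/mol apart; this step is one of the 386 steps counted.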